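The forecaster thought at once of a hydrogen hopping from one ring carbon to its neighbour. The starting ring is `Nc1n[nH:9][cH:5][cH:3]1` and the isomer at the other end is `NC1=N[NH+:9]=[C-:5][CH2:3]1`. In the drawn structures H5 sits on C5, the carbon joined to N9, and C3 next to it already carries one hydrogen. C5-H5 breaks and C3-H5 forms, and nothing is added to the molecule or taken from it. With C5, C3 and H5 as the reacting atoms, the transition state holds a ring of three atoms.

What should such a shift cost? The forecaster reasoned that the ring would give up its special stabilisation when C3 became tetrahedral. It reasoned that C5 would be left as a carbanion beside a positively charged N9, a costly arrangement. The forecaster argued that the bridging hydrogen would be only partly bonded to either carbon in a tight three-centre arrangement. The amino group and N9 were expected to give some relief, which the forecaster judged to take only a slight amount off the cost. The barrier was therefore expected to lie somewhat above the energy of the product isomer.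

Where on the path should the saddle point lie? The forecaster reasoned that the transition state should look like the product, since the product was expected to stand high above the reactant. It expected a late transition state, with C3-H5 close to its final length and C5-H5 clearly stretched.

How does the hydrogen sit in the calculated saddle point? The calculation starts from C5-H5 measuring 1.09 Å at the reactant end of the path and ends with C3-H5 measuring 1.10 Å at the product end of the path. At the saddle point, C3-H5 at the transition state, 1.32 Å, and C5-H5, 1.31 Å, are about the same. The calculation also finds a single imaginary frequency of 1263i cm-1, and the path runs in one stage.

How far have the two bonds to hydrogen changed? For what comes next, charges are IAO charges and bond orders are Wiberg bond orders in the IAO basis, at B3LYP-D3(BJ)/def2-SVP. The calculation gives a bond order of 0.44 for C3-H5 at the transition state and a bond order of 0.46 for C5-H5. On the scale of progress, the two forming and breaking bonds have made 50% of their change in bond order on average.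

What happens to the charges on the way up? At the start the calculation puts -0.08 e on C5 at the reactant end of the path and 0.15 e on H5. At the saddle point it puts -0.29 e on C5 at the transition state and 0.24 e on H5.

How high is the climb? On the energies, what follows is electronic energy at ωB97M-V/def2-TZVP on geometries from B3LYP-D3(BJ)/def2-SVP in the gas phase wherever nothing else is named, with each barrier counted from the minimum at the reactant end of the path. The calculation gives a barrier of 65.1 kcal/mol in electronic energy above the minimum at the reactant end of the path at ωB97M-V/def2-TZVP//B3LYP-D3(BJ)/def2-SVP in the gas phase. For the whole step it gives a reaction energy of 42.5 kcal/mol in electronic energy between the minima at the two ends of the path at ωB97M-V/def2-TZVP//B3LYP-D3(BJ)/def2-SVP in the gas phase.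

Now the guesses, one at a time. On the height of the climb, the blind forecast of 73.0 kcal/mol for the barrier in electronic energy above the minimum at the reactant end of the path at ωB97M-V/def2-TZVP//B3LYP-D3(BJ)/def2-SVP in the gas phase came out 7.9 kcal/mol too high. On the place of the saddle point along the path, the blind forecast that the transition state would be late does not hold: the transition state is central. On the bond to C3, the blind forecast of 1.30 Å for C3-H5 at the transition state came out 0.02 Å too short, which counts as a hit. On the bond to C5, the forecast of 1.42 Å for C5-H5 came out 0.11 Å too long, which counts as a hit.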